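`[Au+:1]<-1(<-[C:6](#[C:4]1c1ccnc(c1[NH2:7])C(Nc1cc(Cl)ccc1)=[O:3])C)<-[P:5](C)(C)c1ccccc1`

The organic partner is a pyridine carrying a propynyl group, and Au1 holds the alkyne of that group side-on through C4 and C6. The step reads: `[Au+:1]<-1(<-[C:6](#[C:4]1c1ccnc(c1[NH2:7])C(Nc1cc(Cl)ccc1)=[O:3])C)<-[P:5](C)(C)c1ccccc1>>[Au:1]([C:4]1c2c([NH2+:7][C:6]=1C)c(ncc2)C(Nc1cc(Cl)ccc1)=[O:3])<-[P:5](C)(c1ccccc1)C`. Both geometries and energies come from OrbMol v2, which is a neural network potential. In the starting complex Au1 bears dimethylphenylphosphine. C4 is bonded to a pyridine carbon, and C6 carries a methyl group. The neighbouring ring carbon bears the amino group of N7, with H7 as one of its hydrogens. The next ring carbon, which is bonded to the pyridine nitrogen, bears an amide whose carbonyl oxygen is O3 and whose nitrogen carries a chlorophenyl group. What happens here is the attack of an ortho heteroatom on an aryl alkyne bound to gold. As the drawing has it, C6-N7 forms while Au1-C6 breaks. In the end drawing N7, C6 and C4 belong to a new ring fused to the pyridine, with Au1 and its phosphine on C4 and both hydrogens still on N7. The system is a singly charged cation, treated without a counterion. This is a single step of the cycle, from a complex treated as formed.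

The drawing leaves several questions open. How far apart are N7 and C6 at the top, and how much of the hold on C6 remains there? Does Au1 settle on C4 as the alkyne turns into a ring member? Does the line through P5, Au1 and C4 survive? Does H7 stay near O3 throughout?

C6-N7 is 2.33 Å at the top and 1.51 Å at the finish. At the top Au1-C6 measures 2.72 Å; it is 2.31 Å at the outset and 3.07 Å at the finish. At the outset Au1-C4 is 2.31 Å, at the top 2.12 Å, at the finish 2.07 Å. C4-C6 is 1.22 Å at the outset, 1.26 Å at the top and 1.34 Å at the finish. The angle Au1-C4-C6 moves from 75° through 105° at the top to 127°. At the top the angle P5-Au1-C4 is 176°, at the finish 179°. At the top the distance H7···O3 reads 1.9 Å; it is 1.8 Å at the outset and 2.4 Å at the finish.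

The energies remain. OrbMol v2 aims to copy ωB97M-V/def2-TZVPD; a small network taught at this level on like steps corrected the electronic energies. Zero-point energy is left out of the electronic energies. Numbers mean gas-phase electronic energy, measured from the starting minimum. The attack of N7 on C6 faces an activation barrier of 13.6 kcal/mol. The path was followed from a single initial conformer. The second minimum sits 12.8 kcal/mol below the first.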